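In the reaction `C[O:8][CH:6](O)[CH:5](C)[OH:2]>>C[O:8][CH:5](C)[CH:6](O)[OH:2]`, C6 carries a methoxy group through O8 and a hydroxyl group, and the neighbouring C5 carries a methyl group and a hydroxyl group through O2. The steps classed with this one are steps that start from one molecule, taken from two public data sets and computed anew; they share one pattern of bonds with it: two carbon-oxygen bonds form and two carbon-oxygen bonds break. Of a structure only the changing bonds, and which of them have an atom in common, decide on membership; 9 non-hydrogen atoms is the largest member's size. The reactant `C[O:8][CH:6](O)[CH:5](C)[OH:2]` is a hemiacetal at C6, where the carbon holds a hydrogen atom, O8 and an unlabelled hydroxyl oxygen. It is a secondary alcohol at C5, where the carbon holds a hydrogen atom, the methyl group and O2. O8 bears a methyl group of its own, and O2 bears a hydrogen atom. Each of the two reacting carbons holds one reacting oxygen in the reactant. C6-O8 breaks, which parts the hemiacetal carbon from its methoxy oxygen, and C5-O2 breaks, which parts the alcohol carbon from its hydroxyl oxygen. C5-O8 forms, which puts the methoxy oxygen on the alcohol carbon, and C6-O2 forms, which puts the hydroxyl oxygen on the hemiacetal carbon. At the saddle point the reacting atoms C6, O8, C5 and O2 form a ring of four atoms. The product `C[O:8][CH:5](C)[CH:6](O)[OH:2]` is an isomer of the reactant: a geminal diol at C6, which now bears two hydroxyl groups and a hydrogen atom, and a methyl ether at C5, which now bears the methoxy group, the methyl group and a hydrogen atom. The two barriers are taken from the minimum at the reactant end of the path; one level serves throughout, B3LYP-D3(BJ)/def2-SVP, for geometries and harmonic frequencies too; free energies are for an ideal gas at 1 atm, 298.15 K; in this class one molecule passes through the saddle point. A free energy of activation holds more than the electronic barrier: the changes in zero-point energy and thermal enthalpy, and the entropy change times minus the temperature. For this step the calculation gives 83.6 kcal/mol in electronic energy and 79.8 kcal/mol in free energy: its correction is -3.8 kcal/mol. The entropy term alone comes to -0.6 kcal/mol: a single molecule keeps its translation and nearly all its rotation on the way to the saddle point. The class is counted over 127 steps: their median correction is -3.5 kcal/mol, and four in five of them fall between -4.9 kcal/mol and -2.6 kcal/mol; the step told here lies inside that range. On a further step of the class take 3.5 kcal/mol off the electronic barrier and keep a margin of 1.4 kcal/mol: that held in at least four of five counted steps. What the median correction gives here, 80.1 kcal/mol, misses the computed 79.8 kcal/mol by 0.3 kcal/mol: inside the margin.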